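Look at this step with me: `C[C:7](=[O:2])[SiH2:9]c1cccc(F)c1>>C[C:7][O:2][SiH2:9]c1cccc(F)c1`. The forecaster reasoned that the silyl group would swing from C7 over onto O2. The step drawn here, read from left to right, is a 1,2-shift of silicon from carbon to oxygen in an acylsilane. What can you read off the drawing? On the left, C7 carries a methyl group, a double bond to O2 and the silicon Si9. Si9 carries two hydrogens and an aryl ring with a fluorine meta to the silicon. On the right, Si9 is bonded to O2 and C7 has only two neighbours, the methyl carbon and O2. So Si9-O2 forms and Si9-C7 breaks.

What about the product? The forecaster judged that a divalent carbon stabilised by the oxygen lone pair would be much less stable than the closed-shell reactant. It concluded that the step should be clearly uphill. The forecaster reasoned that the transition state should therefore resemble the product. How should the shift look? The forecaster pictured Si9 bridging C7 and O2 under attack from the oxygen lone pair. And what should it cost? The forecaster argued that a strong silicon-carbon bond would have to be largely broken. It reasoned that the carbonyl pi bond would be sacrificed too. The forecaster thought that the stronger silicon-oxygen bond would repay this only once fully formed. It concluded that the rearrangement would be intrinsically demanding. And the saddle point? The forecaster expected Si9-C7 to be stretched considerably beyond its normal single-bond length. It expected Si9-O2 to be close to a normal single bond already. The forecaster concluded that the transition state would lie late on the path to the product.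

Now to the calculation. The level is PBE0-D3(BJ)/def2-TZVP//B3LYP-D3(BJ)/def2-SVP in the gas phase and the energies are given in electronic energy, unless something else is named; a barrier is counted from the reactant at its lowest located minimum. How high is the climb? On the geometries optimised at B3LYP-D3(BJ)/def2-SVP, the saddle point's and those of the minima on both sides, the barrier in electronic energy above the reactant at its lowest located minimum in the gas phase comes to 36.5 kcal/mol at B3LYP-D3(BJ)/def2-SVP, 32.6 kcal/mol at B3LYP-D3(BJ)/def2-TZVP, 36.3 kcal/mol at ωB97X-D/def2-SVP, 32.2 kcal/mol at ωB97X-D/def2-TZVP and 31.9 kcal/mol at PBE0-D3(BJ)/def2-TZVP. The blind forecast of 31.0 kcal/mol for the barrier in electronic energy above the reactant at its lowest located minimum at PBE0-D3(BJ)/def2-TZVP//B3LYP-D3(BJ)/def2-SVP in the gas phase lies 0.9 kcal/mol under the calculated value and counts as a hit. The step as a whole carries a reaction energy in electronic energy between the separate, relaxed molecules of the two sides at PBE0-D3(BJ)/def2-TZVP//B3LYP-D3(BJ)/def2-SVP in the gas phase that comes to 32.5 kcal/mol. Does a surrounding continuum change the climb? Going from the gas phase to the SMD (solvation model based on density) continuum model of acetonitrile at B3LYP-D3(BJ)/def2-SVP, in electronic energy, moves the barrier, counted from the reactant at its lowest located minimum, by 0.8 kcal/mol, which counts as about the same. For the second solvent, going from the gas phase to the SMD (solvation model based on density) continuum model of toluene at B3LYP-D3(BJ)/def2-SVP, in electronic energy, moves the barrier, counted from the reactant at its lowest located minimum, by 0.7 kcal/mol, which counts as about the same.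

Now the saddle point itself. The path opens with an Si9-C7 distance of 1.95 Å at the reactant end of the path, and the saddle point has an Si9-C7 distance of 2.11 Å at the transition state. The forecast of 2.25 Å for Si9-C7 is 0.14 Å longer than the calculated value and counts as a hit. Turn to the new bond: the path closes on an Si9-O2 distance of 1.73 Å at the product end of the path, and the saddle point carries an Si9-O2 distance of 1.80 Å at the transition state. The forecast of 1.95 Å for Si9-O2 is 0.15 Å longer than the calculated value and counts as a hit.

How far have the bonds come? By bond order is meant the Wiberg bond order in the IAO basis, by charge the IAO charge, at B3LYP-D3(BJ)/def2-SVP. On silicon, the calculation has Si9 with a charge of 0.70 e at the reactant end of the path and Si9 with a charge of 0.95 e at the transition state. On oxygen, the pair is O2 with a charge of -0.38 e at the reactant end of the path and O2 with a charge of -0.47 e at the transition state. On carbon, the pair is C7 with a charge of 0.15 e at the reactant end of the path and C7 with a charge of 0.06 e at the transition state. The saddle point has Si9-O2 with a bond order of 0.49, Si9-C7 with a bond order of 0.43 and C7-O2 with a bond order of 1.55. Si9-O2 stands at 69% of its change in bond order, and Si9-C7 stands at 55% of its change in bond order. On average the two forming and breaking bonds stand at 62% of their change in bond order. The two bonds run with a synchronicity of 0.89 at the transition state. The blind forecast that the transition state would be late holds: this is a late transition state.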